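The dipole `N#C[C:5]#[N+:9][O-:2]` carries a cyano group on C5, and C5 is joined through N9 to the terminal oxygen O2. The alkene `[CH2:3]=[C:4](NC(C)=O)C(=O)OC` has a bare methylene end, C3, while C4 bears an acetamido group and a methyl ester group. Two orientations of the addition are open, and each closes a ring of five atoms from O2, N9, C5 and the two alkene carbons. The substituted carbon at oxygen path runs `N#C[C:5]#[N+:9][O-:2].COC(=O)[C:4](NC(C)=O)=[CH2:3]>>COC(=O)[C@@:4]1(NC(C)=O)[O:2][N:9]=[C:5](C#N)[CH2:3]1`; here C5-C3 and O2-C4 form. The substituted carbon at carbon path runs `N#C[C:5]#[N+:9][O-:2].COC(=O)[C:4](NC(C)=O)=[CH2:3]>>COC(=O)[C@:4]1(NC(C)=O)[C:5](C#N)=[N:9][O:2][CH2:3]1`; here C5-C4 and O2-C3 form. In each reaction C3-C4 drops to a single bond and C5-N9 drops from a triple to a double bond. The two ring skeletons thus part at C4, which ends up bonded to O2 on one path and to C5 on the other.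

The forecaster reasoned that the cyano group would make C5 strongly electron poor. It reasoned that the nitrogen lone pair of the acetamido group would push electron density onto C3. Pairing C5 with C3 should therefore suit the natural polarity of the two partners. A C5 heading for C4 would meet the acetamido and ester groups head on, and O2 would then go to C3 against the polarity of the alkene. The forecaster argued that these electronic and approach effects would reinforce each other. The forecaster expected that the substituted carbon at oxygen path would have the lower barrier, by a clear margin.

For the energies, barriers are counted from the separated molecules; unless something else is named they are given in electronic energy, in the gas phase, at ωB97M-V/def2-TZVP//B3LYP-D3(BJ)/def2-SVP. On the two barriers, the blind forecast that the substituted carbon at oxygen path would have the lower barrier holds: the barrier in electronic energy above the separated molecules at ωB97M-V/def2-TZVP//B3LYP-D3(BJ)/def2-SVP in the gas phase on the substituted carbon at oxygen path, 8.4 kcal/mol, is lower than that on the substituted carbon at carbon path, 15.2 kcal/mol. The blind forecast of 4.0 kcal/mol for the gap by which the substituted carbon at oxygen path would lie below the other, both barriers taken in electronic energy above the separated molecules at ωB97M-V/def2-TZVP//B3LYP-D3(BJ)/def2-SVP in the gas phase, came out 2.8 kcal/mol too small. In the calculation, the barrier in electronic energy above the separated molecules at ωB97M-V/def2-TZVP//B3LYP-D3(BJ)/def2-SVP in the gas phase of the substituted carbon at oxygen path lies 6.8 kcal/mol below that of the substituted carbon at carbon path, and the substituted carbon at oxygen path is favoured over the substituted carbon at carbon path, of the paths computed. The barrier in electronic energy above the separated molecules at B3LYP-D3(BJ)/def2-SVP in the gas phase on the substituted carbon at carbon path, 11.9 kcal/mol, is higher than that on the substituted carbon at oxygen path, 4.0 kcal/mol. For the products, the reaction energy in electronic energy between the separate, relaxed molecules of the two sides at ωB97M-V/def2-TZVP//B3LYP-D3(BJ)/def2-SVP in the gas phase on the substituted carbon at oxygen path, -50.3 kcal/mol, is lower than that on the substituted carbon at carbon path, -44.8 kcal/mol.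

The saddle points themselves come next. The charges are IAO charges and the bond orders are of Wiberg's kind, in the IAO basis, at B3LYP-D3(BJ)/def2-SVP. Along the new pair of bonds, the optimised structure has 2.20 Å for C5-C3 and 2.65 Å for O2-C4 at the transition state of the substituted carbon at oxygen path, and at the transition state of the substituted carbon at oxygen path, C5-C3 is further along than O2-C4. The other saddle point has 2.26 Å for C5-C4 and 2.16 Å for O2-C3 at the transition state of the substituted carbon at carbon path, and O2-C3 and C5-C4 are about equally far along at the transition state of the substituted carbon at carbon path. The transition state is early in both paths.

The charges at these two structures can now be set side by side, beginning with the dipole carbon. The charge on C5 at the transition state of the substituted carbon at oxygen path, 0.00 e, is more positive than that at the transition state of the substituted carbon at carbon path, -0.03 e. For the alkene carbons, the calculation has C3 with a charge of -0.31 e at the transition state of the substituted carbon at oxygen path and C4 with a charge of 0.08 e. Its counterpart has C3 with a charge of -0.23 e at the transition state of the substituted carbon at carbon path and C4 with a charge of 0.04 e. At the oxygen terminus, the charge on O2 at the transition state of the substituted carbon at carbon path, -0.23 e, is more positive than that at the transition state of the substituted carbon at oxygen path, -0.29 e. Does the charge on O2 go along with the barrier here? In this pair the lower barrier in electronic energy above the separated molecules at ωB97M-V/def2-TZVP//B3LYP-D3(BJ)/def2-SVP in the gas phase goes with the more negative charge on O2 at the transition state.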